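What barrier should I reckon with when this diazo compound adds to this nitrile, and how far does that number depend on the kind of calculation?

Let us start with what sits on the reacting atoms in the reaction as drawn: `[CH2:5]=[N+:3]=[N-:4].CC(C)N(C)[C:8]#[N:9]>>CC(C)N(C)[C:8]1=[N:9][N:4]=[N:3][CH2:5]1`. As drawn, from left to right, this step is a 1,3-dipolar cycloaddition of a diazo compound to a nitrile.

The diazo compound, `[CH2:5]=[N+:3]=[N-:4]`, is a chain of three heavy atoms. C5 at one end bears two hydrogens and nothing else. N3 in the middle carries the formal positive charge, and N4 at the other end carries the formal negative charge and bears no substituent. The nitrile, `CC(C)N(C)[C:8]#[N:9]`, has its cyano group on an amino nitrogen, and that nitrogen also bears a methyl group and an isopropyl group. C8 therefore stands between the amino nitrogen and N9, and it bears no hydrogen. N9 is the bare end of the triple bond.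

Now the changes. Each end of the chain meets one atom of the cyano group: C5 meets C8, and N4 meets N9. C5-C8 forms as a new carbon-carbon bond, and N4-N9 forms as a new nitrogen-nitrogen bond. C5-N3 drops to a single bond, and C8-N9 goes from triple to double. N3-N4 is drawn as a double bond on both sides of the arrow. At the saddle point the reacting atoms C5, N3, N4, N9 and C8 form a ring of five atoms.

The product, `CC(C)N(C)[C:8]1=[N:9][N:4]=[N:3][CH2:5]1`, holds a new ring of five atoms, three of them nitrogen, and no formal charge. In that ring C8 still bears the amino nitrogen with its methyl and isopropyl groups, and C5 bears its two hydrogens.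

Counted from the separated molecules: electronic energies, gas phase, geometries from B3LYP-D3(BJ)/def2-SVP throughout. Between B3LYP-D3(BJ)/def2-SVP and ωB97M-V/def2-TZVP this step's barrier moves by +3.4 kcal/mol: from 18.7 kcal/mol to 22.1 kcal/mol. Among the 44 steps of its class computed alike the median move is +3.5 kcal/mol; between +2.9 kcal/mol and +6.3 kcal/mol lie eight of ten: this step lies inside that span. For a next step of this class computed alike: add the class's median to the barrier at B3LYP-D3(BJ)/def2-SVP and allow for 2.8 kcal/mol: in eight of ten or more of these steps the sum lay that near the barrier at ωB97M-V/def2-TZVP. On this step itself 18.7 kcal/mol with the median added gives 22.2 kcal/mol, 0.1 kcal/mol from the 22.1 kcal/mol at ωB97M-V/def2-TZVP: within that allowance; without the median added the miss is 3.4 kcal/mol; this step is itself among the 44 steps counted.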